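Student: When the hydrogen on boron in this adduct goes over to carbon, where does the transition state lie, and how high is it?

Tutor: Let us go slowly and begin at the reactant end of the path, with the drawing itself: `C[BH-:1](C)[N+:4](c1cccc(Cl)c1)=[CH2:2]>>C[B:1](C)[N:4](c1cccc(Cl)c1)[CH3:2]`. On the left, B1 bears two methyl groups and H1, is bonded to N4, and carries the formal negative charge. N4 carries the formal positive charge, bears the chlorophenyl ring, and is joined to C2, a methylene end, by a double bond. On the right both formal charges are gone: B1 bears its two methyl groups and N4, while C2 has become a methyl group on N4, with the former H1 as its third hydrogen. The ring and the two methyl groups are drawn alike on both sides. As drawn, from left to right, this step is a hydride shift from boron to carbon in the Lewis adduct of a borane and an imine. The step starts from the Lewis adduct of the borane and the imine, and the B-N bond stays; the saddle point and the path are computed here for that adduct alone, in the gas phase.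

Now read the bonds off the drawing. H1-C2 forms and B1-H1 breaks, so one bond is made and one is lost. C2-N4 drops to a single bond. B1 and N4 stay bonded on both sides of the drawing. B1 and C2 are both bonded to N4, so H1 moves between two neighbours of N4.

Two things stay open, and both are yours: the place of the transition state on the path and its height. Unless something else is named, barriers are counted from the minimum at the reactant end of the path and given in electronic energy, in the gas phase, at B3LYP-D3(BJ)/def2-SVP. The bond orders are of Wiberg's kind, in the IAO basis.

Now your first question: where on the path does the transition state lie? The transition state is reached at 20% of the stretch of the path in which the bonds change. How far have the bond changes come at that point? Judged by how far the bond changes have come at the transition state, 13% on average (under 40% early, over 60% late), the transition state is early; the per cent of the stretch says where it lies on the way, which is another measure.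

And your second question: how high is it? The calculation gives a 23.2 kcal/mol barrier above the minimum at the reactant end of the path, in electronic energy at B3LYP-D3(BJ)/def2-SVP in the gas phase. Beside it stands a 24.1 kcal/mol barrier above the minimum at the reactant end of the path, in electronic energy at ωB97M-V/def2-TZVP//B3LYP-D3(BJ)/def2-SVP in the gas phase.

Along the path the bonds change in one stage. Follow H1 now, and look at its distance to C2 and to B1: 25% of the way along the stretch of the path in which the bonds change, the electronic energy at B3LYP-D3(BJ)/def2-SVP in the gas phase lies 23.0 kcal/mol above the minimum at the reactant end of the path; H1-C2 measures 1.88 Å (bond order 0.12), B1-H1 measures 1.27 Å (0.75). Look once more at H1-C2 and B1-H1: 96% of the way along that stretch, the energy lies at -12.2 kcal/mol; H1-C2 measures 1.12 Å (bond order 0.88), B1-H1 measures 1.94 Å (0.05). The path goes on beyond the point at 96% of that stretch: the energy there is still 27.1 kcal/mol above the minimum at the product end of the path. The step as a whole comes out with a reaction energy that comes to -39.3 kcal/mol between the minima at the two ends of the path, in electronic energy at B3LYP-D3(BJ)/def2-SVP in the gas phase.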